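Bonds to make and break, by atom label, in `C[N:3]=[C:9]=O.O[C:8](O)=[O:7]>>C[N:3]1[C:9](=O)[O:7][C:8]1(O)O`. This step is classed by the bonds that change in it: a carbon-nitrogen bond forms, a carbon-oxygen bond forms, a carbon-nitrogen double bond becomes a single bond and a carbon-oxygen double bond becomes a single bond; the other members are steps that start from two molecules, taken from a public data set and computed anew, that share this pattern. The sorting looks at the changing bonds and at which of them share an atom, at nothing beyond in the molecules; the members hold up to 9 non-hydrogen atoms.

Partners, for later me. The left molecule is methyl isocyanate: N3 carries the methyl group and a double bond to C9, and C9 carries a further double bond to its terminal oxygen. The right molecule is carbonic acid: C8 carries two hydroxyl groups and a double bond to O7. Now the changes, by label. N3-C8 forms, joining the isocyanate nitrogen to the acid carbon. C9-O7 forms, joining the isocyanate carbon to the carbonyl oxygen of the acid. In the same step, C8-O7 drops to a single bond and N3-C9 drops to a single bond. What is new in the product is a four-membered ring made of N3, C9, O7 and C8. N3 now bears the methyl group and single bonds to both ring carbons. C8 now bears N3, O7 and the two hydroxyl groups. C9 is now a carbonyl carbon bonded to N3 and O7, and O7 links C8 and C9.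

One level throughout, B3LYP-D3(BJ)/def2-SVP, gas phase, geometries and harmonic frequencies included; in this class two molecules meet at the saddle point; each barrier is taken from the separated molecules. Zero-point energy is what a molecule's vibrations keep at absolute zero; a barrier takes in its change from starting point to saddle point. This step's barrier: 31.5 kcal/mol in electronic energy, 32.0 kcal/mol with zero-point energy; the correction is +0.5 kcal/mol. +1.6 kcal/mol is the median correction over 46 of the class's steps, and +0.9 kcal/mol to +2.3 kcal/mol holds four in five of them; the step told here lies under that range. With 1.6 kcal/mol added, the electronic barrier met the barrier with zero-point energy within 0.7 kcal/mol in at least four of five counted steps; the same serves for a further step of the class. On this step the rule predicts 33.1 kcal/mol, the calculation finds 32.0 kcal/mol, 1.1 kcal/mol away, outside the margin.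

How often such an estimate holds was counted on some computed cases of the class; for further cases it may hold less often.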